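`Cl[C:3]#[N+:4][O-:6].C[C:9]1=[CH:7]CCCC1=O>>C[C@:9]12C(=O)CCC[C@H:7]1[O:6][N:4]=[C:3]2Cl`

`Cl[C:3]#[N+:4][O-:6].O=C1CCC[CH:7]=[C:9]1Cl>>O=C1CCC[C@@H:7]2[O:6][N:4]=[C:3](Cl)[C@:9]12Cl`

The two reactions shown share their class: either one, taken from left to right as drawn, is a 1,3-dipolar cycloaddition of a nitrile oxide to an alkene.

The methyl member and the chloro member differ at one position: C9 carries a methyl group in the methyl member and a chlorine atom in the chloro member. The left-hand side of each reaction holds two separate molecules. One of them, common to both members, is the nitrile oxide with C3, N4 and O6 in a row, a chlorine atom on C3, a positive formal charge on N4 and a negative one on O6. The other is a six-membered ring ketone with a double bond C9-C7, and C9 is bonded to the carbonyl carbon. The right-hand side of each reaction is one molecule. It has two bonds that the left-hand side lacks, C3-C9 and O6-C7, and these close a ring of five atoms: C3, N4, O6, C7 and C9. This ring shares C9-C7 with the six-membered ring. C9-C7 drops to a single bond, C3-N4 is drawn triple on the left and double on the right, and both formal charges are gone. No pair of atoms bonded on the left is unbonded on the right. The changed group stands directly on C9, an atom whose bonds change, on both sides: on the left at a doubly bonded ring carbon, on the right at a carbon with four single bonds, one of them to C3.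

Which member has the lower, that is the more negative, reaction energy is said only for differences above 1.0 kcal/mol; gas phase and electronic energy are common to the four reaction energies; the structures of reactants and products were optimised once, at B3LYP-D3(BJ)/def2-SVP, and both levels use them; a reaction energy is, for both members, the difference between the separate, relaxed molecules of the two sides, left-hand side subtracted from right-hand side.

At B3LYP-D3(BJ)/def2-SVP the methyl member shows a reaction energy of -48.5 kcal/mol, the chloro member one of -46.9 kcal/mol; the methyl member's reaction energy is the lower of the two, by 1.6 kcal/mol.

The reaction energies at B3LYP-D3(BJ)/def2-TZVP are -43.6 kcal/mol (the methyl member) and -41.9 kcal/mol (the chloro member), so that the methyl member lies 1.7 kcal/mol lower.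

On paper, the chloro member's reaction forwards and the methyl member's backwards add up to an exchange, whose energy is the chloro member's reaction energy less the methyl member's.

As the level changes, the methyl member's reaction energy shifts by +4.9 kcal/mol, the chloro member's by +5.0 kcal/mol; with its sign, the difference is +1.6 kcal/mol before and +1.7 kcal/mol after the change, 0.1 kcal/mol apart.

The count for this class covers 935 pairs built from 1,017 reactions: the median sizes are 4.4 kcal/mol for the shift of a reaction energy and 0.5 kcal/mol for the change of a difference; in eight pairs out of ten the change stays at 0.9 kcal/mol or less; 676 pairs can be ranked at B3LYP-D3(BJ)/def2-SVP, and at B3LYP-D3(BJ)/def2-TZVP the ranking is unchanged in 591, reversed in none and lost, as too close, in 85; this pair is one of the pairs counted for the class.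

If a further pair from the class is to be judged, carry the difference at B3LYP-D3(BJ)/def2-SVP over unchanged; eight times out of ten the difference at B3LYP-D3(BJ)/def2-TZVP lies within 0.9 kcal/mol of that; in 591 of the 676 ranked pairs the lower member stays the same; a difference changes by 0.5 kcal/mol in the median, a reaction energy on its own shifts by 4.4 kcal/mol: at least twice as much; the accuracy of either level is not what these counts test.

This pair's own difference changes by 0.1 kcal/mol between the two settings, within the rule's 0.9 kcal/mol; the ranking is the same both times: the methyl member lies lower at B3LYP-D3(BJ)/def2-SVP and at B3LYP-D3(BJ)/def2-TZVP.

How often such an estimate holds was counted on some computed cases of the class; for further cases it may hold less often.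

With the geometries unchanged, a better level, ωB97M-V/def2-TZVP, gives reaction energies of -56.2 kcal/mol for the methyl member and -54.0 kcal/mol for the chloro member.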